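Which groups sit on or next to the reacting atoms in `O=[C:2]1[C@H:3]2C[C@H](c3ccccn3)[C@H:6]([CH:4]=[CH:8]2)[O:7]1>>O=[C:2]=[O:7].c1ccc([C@H]2C[CH:3]=[CH:8][CH:4]=[CH:6]2)nc1`?

As drawn, from left to right, this step is a retro-Diels-Alder loss of carbon dioxide from the bicyclic adduct of a 2-pyrone and an alkene.

C3 and C6 are the two bridgeheads of the adduct, and each carries one hydrogen. C3 is bonded to the carbonyl carbon C2, to the alkene carbon C8 and to a methylene carbon. C6 is bonded to the ester oxygen O7, to the alkene carbon C4 and to a carbon that bears a pyridine ring, attached through the ring carbon next to its nitrogen.

How are the bridgeheads linked? Three bridges of two atoms each join them. The ester group supplies C2 and O7, the alkene supplies C8 and C4, and the methylene carbon is bonded to the pyridine-bearing carbon in the remaining bridge. Six carbons make up the ring that carries the pyridine: C3, the methylene carbon, the pyridine-bearing carbon, C6, C4 and C8.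

Which bonds break? Two bonds break, C3-C2 and C6-O7. C2 departs with its carbonyl oxygen and O7 as carbon dioxide, and O7-C2 rises to a double bond.

What is new in the ring? C3-C8 rises to a double bond, C4-C6 rises to a double bond, and C8-C4 drops to a single bond. C3 and C6 are now alkene carbons, each bearing one hydrogen.

The two barriers are taken from the reactant at its lowest located minimum; one level serves throughout, B3LYP-D3(BJ)/def2-SVP in the gas phase, for geometries and harmonic frequencies too; in this class one molecule passes through the saddle point.

A barrier with zero-point energy is the electronic barrier plus the change in the energy that vibrations retain at absolute zero.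

This step's correction, -2.5 kcal/mol, is the barrier with zero-point energy, 29.2 kcal/mol, less the electronic barrier, 31.7 kcal/mol.

Four in five of 413 counted steps of the class show a correction from -2.7 kcal/mol to -2.4 kcal/mol, median -2.6 kcal/mol; this step's correction lies inside that range.

With 2.6 kcal/mol taken off, the electronic barrier met the barrier with zero-point energy within 0.2 kcal/mol in at least four of five counted steps; the same serves for a further step of the class.

31.7 kcal/mol less 2.6 kcal/mol leaves 29.1 kcal/mol; computed: 29.2 kcal/mol; the gap, 0.1 kcal/mol, lies inside the margin.

How often such an estimate holds was counted on some computed cases of the class; for further cases it may hold less often.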